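The step is drawn as `COC(=O)[N:4]=[N+:7]=[N-:3].CO[C:6](C)=[CH2:8]>>COC(=O)[N:4]1[N:7]=[N:3][C@@:6](C)(OC)[CH2:8]1`. In the azide, the ester group sits on N4, at one end of the nitrogen chain N4, N7, N3, and N3 at the other end carries no substituent. In the alkene, C6 bears a methyl group and a methoxy group, while C8 is a methylene end. The drawing pairs these ends: N4-C8 forms, joining the nitrogen that bears the ester group to the methylene end, and N3-C6 forms, joining the unsubstituted nitrogen to the carbon that bears the methoxy group. N4-N7 drops to a single bond, and C8-C6 drops to a single bond. At the saddle point, the reacting atoms form a ring of five atoms.

The step drawn here, read from left to right, is a 1,3-dipolar cycloaddition of an azide to an alkene.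

The saddle point and the minima on both sides were optimised at B3LYP-D3(BJ)/def2-SVP, and each other level named here is a single point on those geometries. What barrier does this one saddle point carry at each level? How far does the number differ from one level to the next? And what reaction energy does each level give?

Here the level is B3LYP-D3(BJ)/def2-SVP in the gas phase, energies are told in electronic energy and a barrier is measured from the separated molecules, save where something else is named. For the level on the same basis set, from B3LYP-D3(BJ)/def2-SVP to B3LYP/def2-SVP//B3LYP-D3(BJ)/def2-SVP the barrier, counted from the separated molecules, rises by 7.0 kcal/mol; both barriers are in electronic energy in the gas phase. For the level that changes the basis set as well, from B3LYP-D3(BJ)/def2-SVP to M06-2X/def2-TZVP//B3LYP-D3(BJ)/def2-SVP the barrier, counted from the separated molecules, rises by 10.2 kcal/mol; both barriers are in electronic energy in the gas phase.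

Now the barriers themselves: the barrier in electronic energy above the separated molecules in the gas phase, always with the saddle point and the minima on both sides as optimised at B3LYP-D3(BJ)/def2-SVP, comes to 19.6 kcal/mol at B3LYP-D3(BJ)/def2-SVP, 26.6 kcal/mol at B3LYP/def2-SVP and 29.8 kcal/mol at M06-2X/def2-TZVP.

The two ends of the step remain to be set against each other. The calculation gives a -26.1 kcal/mol reaction energy in electronic energy between the separate, relaxed molecules of the two sides at B3LYP-D3(BJ)/def2-SVP in the gas phase. Next comes a -19.5 kcal/mol reaction energy in electronic energy between the separate, relaxed molecules of the two sides at B3LYP/def2-SVP//B3LYP-D3(BJ)/def2-SVP in the gas phase. The remaining level yields a -25.4 kcal/mol reaction energy in electronic energy between the separate, relaxed molecules of the two sides at M06-2X/def2-TZVP//B3LYP-D3(BJ)/def2-SVP in the gas phase.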